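How high is the barrier to turning this amide? I begin with the drawing: `O=C1c2ccccc2[C:3](c2ccccc2)=[C:5]1[C:1](=[O:4])[N:7]([CH3:2])[CH3:6]`. The origin of both geometries and energies is a neural network potential, OrbMol v2. I read the atoms one by one. C1 carries O4 and N7, and its third bond goes to C5. N7 carries the two methyl groups, C2 and C6. C5 sits in a five-membered ring and is joined by a double bond to C3, which carries a phenyl group. On its other side C5 is bonded to the ketone carbon of that ring, and a benzene ring is fused to the five-membered ring. The bond I watch is C1-N7. On one end of it sit the methyl groups. On the other end sit O4 and the whole ring system, attached through C1-C5. No bond forms or breaks: this is a turn about the carbon-nitrogen bond of a tertiary amide.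

The drawing leaves several things open. Where do C2 and C6 go while the bond turns? Does N7 keep its three bonds in one plane, or does it fold? What happens to the lengths of C1-N7 and C1-O4? Does the ring system hold still on C1-C5, or does it move too? Do the two ends sit at the same energy?

I take the methyl groups first. At the start C2 stands on the side of O4, and at the end C6 does. At the saddle point the torsion angle O4-C1-N7-C6 comes to 63°; it is about 175° at the start and about -5° at the end. The torsion angle O4-C1-N7-C2 is about -5° at the start, -61° at the saddle and about 180° at the end. At the saddle point C2 and C6 straddle the carbonyl plane and lean toward O4. Now I read the bonds at the centre of the motion. C1-N7 is 1.36 Å at the start, 1.44 Å in the transition structure and 1.36 Å at the end. C1-O4 reads 1.20 Å in the transition state, against 1.22 Å at the start and 1.22 Å at the end. The fold comes next. At the start the sum of the three bond angles at N7 is 360°, at the transition state about 330°, at the end 360°. One shape question remains. The twist about C1-C5 (zero when flat) reads about 55° at the saddle point, against about 55° at the start and about 80° at the end. The group joined through C1-C5 turns as well.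

That settles the shape, and I turn to the energies. The zero is the first minimum, with gas-phase electronic energy. I find a climb of 16.6 kcal/mol to the saddle point. The barrier is that of a single starting conformer. I hold that in mind and read the two ends against each other. The end lies at 0.1 kcal/mol against the start, which counts as level. The potential was trained to match ωB97M-V in def2-TZVPD. C2 and C6 are alike in the drawing, so any gap between the ends comes from the shape of the rest. I finish with a limit on this walk. Just one of the two ways over the top was calculated.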